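In `Clc1ccc([C:7]#[N+:2][S-:4])cc1` a linear chain runs from C7, which carries the chlorophenyl ring, through N2 to the terminal S4. As drawn, N2 bears a formal positive charge and S4 a formal negative one. The chlorine stands on the ring carbon opposite the one bonded to C7. In `C[C:1]#[CH:5]` the triple bond joins C1, which carries the methyl group, to C5, which carries a hydrogen. The two ends of the chain are unlike, and so are the two alkyne carbons: one end bears an aryl ring and the other carries no group, while one carbon bears a methyl group and the other a hydrogen. The two molecules can therefore add in two orientations. Each orientation closes an isothiazole, a five-membered ring. Each path makes two new bonds. On the substituted carbon at carbon path, C7-C1 and S4-C5 form, and the product is `C[c:1]1[cH:5][s:4][n:2][c:7]1-c1ccc(Cl)cc1`, with the methyl group on the ring carbon next to the aryl-bearing C7. On the substituted carbon at sulfur path, C7-C5 and S4-C1 form, and the product is `C[c:1]1[cH:5][c:7](-c2ccc(Cl)cc2)[n:2][s:4]1`, with the methyl group on the ring carbon bonded to S4 and the hydrogen of C5 on the ring carbon between C1 and C7.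

The forecaster reasoned that the aryl-bearing C7 should pair with the small terminal C5 and that S4 should meet the methyl-bearing C1. Bonding C1 to C7 would bring the methyl group and the chlorophenyl ring onto adjacent ring positions. The forecaster reasoned that a methyl group would polarise the alkyne only mildly. The forecaster expected that the substituted carbon at sulfur path would have the lower barrier and that the gap would be moderate.

What follows is electronic energy at ωB97M-V/def2-TZVP on geometries from B3LYP-D3(BJ)/def2-SVP in the gas phase wherever nothing else is named, with each barrier counted from the separated molecules. On the barriers, the blind forecast that the substituted carbon at sulfur path would have the lower barrier holds: the barrier in electronic energy above the separated molecules at ωB97M-V/def2-TZVP//B3LYP-D3(BJ)/def2-SVP in the gas phase on the substituted carbon at sulfur path, 11.9 kcal/mol, is lower than that on the substituted carbon at carbon path, 13.3 kcal/mol. The blind forecast of 2.5 kcal/mol for the gap by which the substituted carbon at sulfur path would lie below the other, both barriers taken in electronic energy above the separated molecules at ωB97M-V/def2-TZVP//B3LYP-D3(BJ)/def2-SVP in the gas phase, came out 1.1 kcal/mol too large, which counts as a hit.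

The saddle points themselves come next. The bond orders are of Wiberg's kind, in the IAO basis, at B3LYP-D3(BJ)/def2-SVP. The optimised structure of the one path has 2.32 Å for C7-C1 and 2.65 Å for S4-C5 at the transition state of the substituted carbon at carbon path. In bond order, C7-C1 stands at 19% of its change in bond order, and S4-C5 stands at 21% of its change in bond order. S4-C5 and C7-C1 are about equally far along at the transition state of the substituted carbon at carbon path. The rival saddle point has 2.25 Å for C7-C5 and 2.84 Å for S4-C1 at the transition state of the substituted carbon at sulfur path. There, C7-C5 stands at 21% of its change in bond order, and S4-C1 stands at 17% of its change in bond order. Along the reaction coordinate, the transition state is early in both paths.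

Setting the two paths side by side, the substituted carbon at sulfur path is favoured over the substituted carbon at carbon path, of the paths computed, and the barrier in electronic energy above the separated molecules at ωB97M-V/def2-TZVP//B3LYP-D3(BJ)/def2-SVP in the gas phase of the substituted carbon at sulfur path lies 1.4 kcal/mol below that of the substituted carbon at carbon path. The functional used for the geometries supplies a second pair of barriers: the barrier in electronic energy above the separated molecules at B3LYP-D3(BJ)/def2-SVP in the gas phase on the substituted carbon at sulfur path, 7.8 kcal/mol, is lower than that on the substituted carbon at carbon path, 9.9 kcal/mol. For the overall change from the two molecules to each ring, the calculation gives this comparison of the two sides: the reaction energy in electronic energy between the separate, relaxed molecules of the two sides at ωB97M-V/def2-TZVP//B3LYP-D3(BJ)/def2-SVP in the gas phase on the substituted carbon at sulfur path, -86.2 kcal/mol, is lower than that on the substituted carbon at carbon path, -84.4 kcal/mol.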